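`Cl[c:4]1o[cH:2][cH:3][cH:7]1.COC(OC)[CH:1]=[O:6]`

One group changes between these two reactions, and it is the group on C1: dimethoxymethyl in one member, acetoxymethyl in the other. Dimethoxymethyl is a carbon bearing two methoxy groups, and acetoxymethyl is a methylene end bearing the ester group. Here is the dimethoxymethyl member as drawn, `Cl[c:4]1o[cH:2][cH:3][cH:7]1.COC(OC)[CH:1]=[O:6]>>COC(OC)[C@H:1]1[C@@H:2]2O[C@@:4](Cl)([CH:7]=[CH:3]2)[O:6]1`, and here is the acetoxymethyl member, `Cl[c:4]1o[cH:2][cH:3][cH:7]1.CC(=O)OC[CH:1]=[O:6]>>CC(=O)OC[C@@H:1]1[C@H:2]2O[C@:4](Cl)([CH:7]=[CH:3]2)[O:6]1`.

Now look at what stays put. The furan ring `Cl[c:4]1[cH:7][cH:3][cH:2]o1` carries its chlorine on C4 and enters both reactions unchanged. Its partner is an aldehyde, `COC([CH:1]=[O:6])OC` for dimethoxymethyl and `CC(=O)OC[CH:1]=[O:6]` for acetoxymethyl, with C1 as the carbonyl carbon and O6 as the carbonyl oxygen. Which bonds must form? Two: C2-C1 and C4-O6, both made at the ring carbons joined to the ring oxygen. In the drawn product, C1-O6 drops to a single bond and C3-C7 rises to a double bond.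

Where does the changed group sit, then? Directly on C1, an atom that gains a bond. The other new bond starts one atom further off, at O6. That leaves you some open questions. Does the swap change the barrier? What happens at C2-C1, the bond made at the substituted carbon? What happens at C4-O6? And where does each step end?

Start with the barrier. The level is ωB97M-V/def2-TZVP//B3LYP-D3(BJ)/def2-SVP in the gas phase, the energies are given in electronic energy and a barrier is counted from the separated molecules, unless something else is named. In the calculation, from the acetoxymethyl member to the dimethoxymethyl member the barrier in electronic energy above the separated molecules at ωB97M-V/def2-TZVP//B3LYP-D3(BJ)/def2-SVP in the gas phase goes down by 1.4 kcal/mol, from 21.0 kcal/mol to 19.6 kcal/mol.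

Now you can turn to each transition state. In each member the reacting atoms form a ring of six atoms there, and the shape is endo. By bond order is meant the Wiberg bond order in the IAO basis, by charge the IAO charge, at B3LYP-D3(BJ)/def2-SVP. Take C2-C1 and hold it against C4-O6, one member at a time. How do the two new bonds stand? At the transition state of the dimethoxymethyl member, C2-C1 is further along than C4-O6, and at the transition state of the acetoxymethyl member, C4-O6 is less advanced than C2-C1. Where on the path do these structures lie? In the calculation, the transition state is central in both members.

What about the lengths of the two new bonds, and the charges on the four atoms they join? Side by side, the two members are about the same in the C2-C1 distance, the C4-O6 distance, the charge on C2, the charge on C4, the charge on C1 and the charge on O6, all at the transition state.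

And where does each step end? For the finished products, the reaction energy in electronic energy between the separate, relaxed molecules of the two sides at ωB97M-V/def2-TZVP//B3LYP-D3(BJ)/def2-SVP in the gas phase for the acetoxymethyl member, -3.4 kcal/mol, is higher than that for the dimethoxymethyl member, -4.7 kcal/mol.

Last, how far does the barrier difference hang on the method? With the geometry's own method, the barrier in electronic energy above the separated molecules at B3LYP-D3(BJ)/def2-SVP in the gas phase for the acetoxymethyl member, 18.6 kcal/mol, and that for the dimethoxymethyl member, 18.0 kcal/mol, are about the same.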